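In `O=C(C(F)(F)F)[C:4]#[N+:7][S-:5].C1COC([C:9]#[N:2])O1>>O=C(C(F)(F)F)[c:4]1[n:7][s:5][c:9](C2OCCO2)[n:2]1`, a trifluoroacetyl group sits on C4, the carbon end of the nitrile sulfide, and a dioxolane ring sits on C9, the carbon of the cyano group. S5 and N2, the other two reacting atoms, carry no substituent.

The step drawn here, read from left to right, is a 1,3-dipolar cycloaddition of a nitrile sulfide to a cyano group.

What are the two molecules on the left? The first is the nitrile sulfide, a chain of C4, N7 and S5, with a triple bond C4-N7, a formal positive charge on N7 and a formal negative charge on S5. The second is a nitrile, with a triple bond N2-C9. Its dioxolane ring is five-membered and is attached through the carbon between the two ring oxygens.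

What stands on the right? One molecule, a thiadiazole that bears both substituents. Its five-membered ring runs C4, N7, S5, C9, N2 and closes back to C4. It has two carbons, two nitrogens and one sulfur, and no atom of the product carries a formal charge.

Which bonds are new? Two bonds form. C4-N2 joins the carbon end of the nitrile sulfide to the nitrogen of the cyano group, and S5-C9 joins the sulfur end to the carbon of the cyano group.

Which bonds are gone? None breaks as drawn. C4-N7 and N2-C9, triple on the left, are ring bonds on the right.

Each reaction energy is the difference between the separate, relaxed molecules of the two sides: what the product side has, less what the reactant side has; energies, geometries and harmonic frequencies alike come from B3LYP-D3(BJ)/def2-SVP, gas phase; throughout this class two molecules become one. This step's reaction energy: -56.6 kcal/mol in electronic energy, -52.9 kcal/mol with zero-point energy; the correction is +3.7 kcal/mol. Joining two molecules into one turns part of their free motion into vibrations; each vibration holds zero-point energy even at absolute zero, and the product side carries more of that energy. Over all 22,029 computed steps in which two molecules become one, whatever their class, none larger than 28 non-hydrogen atoms, the correction has a median of +4.5 kcal/mol, and four in five lie between +3.4 kcal/mol and +5.6 kcal/mol; a step of an unknown class can go by this: add 4.5 kcal/mol to its electronic reaction energy, give or take 1.1 kcal/mol. That count is mostly of cycloadditions, though, and a whole class of any kind can lie outside its margin. Counting this class alone, 61 steps give a median correction of +3.7 kcal/mol, four in five between +3.4 kcal/mol and +4.9 kcal/mol; this step's own correction lies inside that range. To estimate the reaction energy with zero-point energy of a further step of this class, add 3.7 kcal/mol to its electronic reaction energy and allow 1.2 kcal/mol, that range's farthest reach from its median; neither margin says how accurate a reaction energy is at this level: each measures the spread of the correction. For this step the count of molecules alone leads to -52.1 kcal/mol, the calculation to -52.9 kcal/mol: a gap of 0.8 kcal/mol, inside the count's margin of 1.1 kcal/mol. With the class's median, -56.6 kcal/mol plus 3.7 kcal/mol, the estimate for this step, -52.9 kcal/mol, meets the computed value to the tenth; on this step the class's rule is the closer of the two.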